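How high is the barrier of the step below at each of three levels of theory, and by how much do those barriers differ?

Both alkyne carbons of `C[C:5]#[C:6]C`, C5 and C6, carry a methyl group. In `COc1cccc([S:1][OH:4])c1`, S1 stands on the aromatic ring, meta to the methoxy group, and carries O4, which in turn carries H4. The whole step reads `C[C:5]#[C:6]C.COc1cccc([S:1][OH:4])c1>>COc1cccc([S@:1](/[C:6](C)=[CH:5]/C)=[O:4])c1`. Two bonds form, C5-H4 and C6-S1, and O4-H4 breaks. The carbon-carbon link between the two former alkyne carbons is drawn as a double bond in the product, and S1 ends up doubly bonded to O4. As drawn, from left to right, this step is a syn addition of a sulfenic acid to an alkyne over five centres, giving the vinyl sulfoxide.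

The saddle point and the minima on both sides were optimised at B3LYP-D3(BJ)/def2-SVP in the gas phase, and every other level is a single point on those geometries. What does each single point give for the barrier? What does it give for the reaction energy? And by how much does each barrier differ from the one at the level of the geometry?

Unless something else is named, an energy here is an electronic energy at B3LYP-D3(BJ)/def2-SVP in the gas phase and a barrier is counted from the separated molecules. For the saddle point of this step, the calculation starts with a barrier of 9.5 kcal/mol at B3LYP-D3(BJ)/def2-SVP in the gas phase, in electronic energy, above the separated molecules. The first single point on the same structures yields a barrier of 16.4 kcal/mol at B3LYP/6-31G(d)//B3LYP-D3(BJ)/def2-SVP in the gas phase, in electronic energy, above the separated molecules. The second single point yields a barrier of 17.6 kcal/mol at ωB97X-D/6-311+G(d,p)//B3LYP-D3(BJ)/def2-SVP in the gas phase, in electronic energy, above the separated molecules.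

Now the reaction energies, which concern the other end of the step, the vinyl sulfoxide `C/C=C(\C)[S@](=O)c1cccc(OC)c1`. On the optimised structures the calculation gives a reaction energy of -22.6 kcal/mol at B3LYP-D3(BJ)/def2-SVP in the gas phase, in electronic energy, between the separate, relaxed molecules of the two sides. The first single point yields a reaction energy of -19.9 kcal/mol at B3LYP/6-31G(d)//B3LYP-D3(BJ)/def2-SVP in the gas phase, in electronic energy, between the separate, relaxed molecules of the two sides. The second single point yields a reaction energy of -21.4 kcal/mol at ωB97X-D/6-311+G(d,p)//B3LYP-D3(BJ)/def2-SVP in the gas phase, in electronic energy, between the separate, relaxed molecules of the two sides.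

That leaves the shifts of the barrier, taken in the same order of levels. For the first single point, from B3LYP-D3(BJ)/def2-SVP to B3LYP/6-31G(d)//B3LYP-D3(BJ)/def2-SVP the barrier, counted from the separated molecules, rises by 6.9 kcal/mol; both barriers are in electronic energy in the gas phase. For the second single point, from B3LYP-D3(BJ)/def2-SVP to ωB97X-D/6-311+G(d,p)//B3LYP-D3(BJ)/def2-SVP the barrier, counted from the separated molecules, rises by 8.1 kcal/mol; both barriers are in electronic energy in the gas phase.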